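A forecaster handed this drawing would look first at the bridge. The step is `COC(=O)[C@H]1[C@@H](Cl)[C@@H:6]2[CH:7]=[CH:4][C@H:2]1[C:9](=O)[O:1]2>>O=[C:9]=[O:1].COC(=O)[C@H]1[C@@H](Cl)[CH:6]=[CH:7][CH:4]=[CH:2]1`. As drawn, from left to right, this step is a retro-Diels-Alder loss of carbon dioxide from the bicyclic adduct of a 2-pyrone and an alkene.

The reactant is a six-membered carbon ring spanned by a lactone bridge. Going round the ring, C2 carries the bridge carbon C9, the next carbon carries the ester group, the carbon beyond that carries the chlorine, and then comes C6, which carries the bridge oxygen O1. C6 is joined to C7, C7 is double-bonded to C4, and C4 closes the ring back to C2. C9 bears a carbonyl oxygen and is joined to O1, so the bridge spans C2 and C6 across the ring. Two bonds break in this step, C2-C9 and C6-O1. O1-C9 rises to a double bond, and the bridge leaves as carbon dioxide. In the ring, C2-C4 and C7-C6 each rise to a double bond, and C4-C7 drops to a single bond. The ester group and the chlorine stand on carbons whose own bonds stay as drawn.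

The forecaster reasoned that the cost of this step lay in stretching two sigma bonds. It thought the stability of the small linear molecule released should pay back part of that cost. It reasoned from those two points to a figure for the barrier. The forecaster judged C6-O1 to be the weaker of the two bonds. It expected the lone pairs on O1 and the carbonyl character growing at C9 to help that cleavage. It reasoned that C6-O1 should therefore be stretched further than C2-C9 at the transition state. The forecaster pictured both bonds stretched with the product geometry not yet reached. It expected the driving force to pull the transition state somewhat toward the reactant side. It concluded that the transition state would be central, with the carbon-oxygen bond further along than the carbon-carbon bond.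

Now the calculated structures, one end of the bridge at a time. The carbon end comes up for inspection first. The optimised reactant has a C2-C9 distance of 1.53 Å at the reactant end of the path. At the transition state the calculation shows a C2-C9 distance of 1.82 Å at the transition state. The forecast of 2.05 Å for C2-C9 came out 0.23 Å too long.

The oxygen end is next. The same pair of structures has a C6-O1 distance of 1.44 Å at the reactant end of the path and a C6-O1 distance of 2.13 Å at the transition state. As to the oxygen end, the forecast of 2.25 Å for C6-O1 came out 0.12 Å too long, which counts as a hit.

Distances tell part of the story, and for the rest, by bond order is meant the Wiberg bond order in the IAO basis, by charge the IAO charge, at B3LYP-D3(BJ)/def2-SVP. What do the two breaking bonds look like at the top of the climb? The bond order of C2-C9 at the transition state, 0.56, is larger than that of C6-O1, 0.30. The ring carries C2-C4 with a bond order of 1.28 at the transition state, C7-C6 with a bond order of 1.42 and C4-C7 with a bond order of 1.45. The departing fragment has O1-C9 with a bond order of 1.50. How far has each breaking bond come? C2-C9 stands at 40% of its change in bond order, and C6-O1 stands at 67% of its change in bond order. The two breaking bonds have made 54% of their change in bond order on average. The blind forecast that the transition state would be central holds: the transition state is central. Along the path C2-C9 lags behind C6-O1, and the path runs in one stage.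

The charges on the atoms of the two breaking bonds come next. In the departing fragment the calculation has O1 with a charge of -0.34 e at the reactant end of the path and then O1 with a charge of -0.42 e at the transition state. Its carbon appears as C9 with a charge of 0.52 e at the reactant end of the path and C9 with a charge of 0.54 e at the transition state. On the ring side there is C2 with a charge of -0.17 e at the reactant end of the path and C2 with a charge of -0.18 e at the transition state. The other ring atom has C6 with a charge of 0.08 e at the reactant end of the path and C6 with a charge of 0.04 e at the transition state.

Energy is the last question: what does this loss of carbon dioxide pay out, and how high is the climb? One convention comes first: what follows is electronic energy at ωB97M-V/def2-TZVP on geometries from B3LYP-D3(BJ)/def2-SVP in the gas phase, with each barrier counted from the minimum at the reactant end of the path, wherever nothing else is named. The step has a reaction energy that comes to -11.4 kcal/mol between the minima at the two ends of the path, in electronic energy at ωB97M-V/def2-TZVP//B3LYP-D3(BJ)/def2-SVP in the gas phase. Before the final figure comes a check on what surrounds the molecule. At B3LYP-D3(BJ)/def2-SVP, in electronic energy, a conductor-like polarizable continuum model of acetonitrile in place of the gas phase lowers the barrier, counted from the reactant at its lowest located minimum, by 2.7 kcal/mol. A second solvent comes next: at B3LYP-D3(BJ)/def2-SVP, in electronic energy, a conductor-like polarizable continuum model of toluene in place of the gas phase lowers the barrier, counted from the reactant at its lowest located minimum, by 1.2 kcal/mol. For the barrier itself, level after level on the same structures (the saddle point and the minima on both sides, from B3LYP-D3(BJ)/def2-SVP), the barrier in electronic energy above the minimum at the reactant end of the path in the gas phase reads 34.1 kcal/mol at B3LYP-D3(BJ)/def2-SVP, 32.0 kcal/mol at B3LYP-D3(BJ)/def2-TZVP, 41.6 kcal/mol at M06-2X/def2-TZVP, 39.6 kcal/mol at ωB97X-D/def2-TZVP and 41.3 kcal/mol at ωB97M-V/def2-TZVP. The blind forecast of 32.0 kcal/mol for the barrier in electronic energy above the minimum at the reactant end of the path at ωB97M-V/def2-TZVP//B3LYP-D3(BJ)/def2-SVP in the gas phase came out 9.3 kcal/mol too low.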